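On seeing `N/C=C\N` and `C=CON`, the forecaster thought of a four-membered exchange between a sigma bond and a pi bond. Such an array should be electronically disfavoured, and the barrier was expected to be high for that reason. The forecaster reasoned that the vinylic carbon-oxygen bond to be cleaved is a strong one, and that this should push the cost up further. The forecaster argued that the two amino groups would make the alkene a strong donor, and that the amino group on oxygen would make that oxygen a better leaving partner. Polar character of this kind was expected to take something off the barrier. The forecaster inferred that the carbon-carbon bond would be made ahead of the new carbon-oxygen bond, and that the cleaving bond should be stretched while the new ones are partly made. The forecaster judged that the product, having exchanged one sigma and one pi bond for two sigma bonds, would be the more stable side, and it reasoned that the transition state should therefore be central.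

What the drawn structures show can be set down without any of this. The labelled reaction is `N/[CH:7]=[CH:6]\N.C=[CH:3][O:1]N>>C=[CH:3][CH:7](N)[CH:6](N)[O:1]N`. In the reactants, O1 carries an amino group and is bonded to C3, the inner carbon of a vinyl group; C6 and C7 are the two carbons of the diaminoalkene, each bearing one amino group. In the product `C=[CH:3][CH:7](N)[CH:6](N)[O:1]N` the vinyl group stands on C7 and the aminooxy group on C6. Between the two pictures C3-C7 forms, O1-C6 forms and C3-O1 breaks, while C6-C7 drops to a single bond. The four reacting atoms C3, O1, C6 and C7 make up a ring at the saddle point.

The geometry comes next. For the three forming and breaking bonds the calculation gives 1.61 Å for C3-C7 and 2.23 Å for O1-C6 and 1.71 Å for C3-O1 at the transition state. To ask what these distances mean electronically a convention is needed: the charges are IAO charges and the bond orders are of Wiberg's kind, in the IAO basis, at B3LYP-D3(BJ)/def2-SVP on the data set's geometries. The carbon-carbon contact appears with a C3-C7 bond order of 0.84 at the transition state, beside a C3-O1 bond order of 0.54. For the oxygen's new partner the calculation gives an O1-C6 bond order of 0.23, and the former double bond shows a C6-C7 bond order of 1.08. As shares of each bond's change, C3-C7 has made 83% of its change in bond order, and C3-O1 has made 49% of its change in bond order. On the remaining bond, O1-C6 has made 24% of its change in bond order. Over the set, the three forming and breaking bonds have made 52% of their change in bond order on average. The charges that the calculation assigns include O1 with a charge of -0.42 e and C6 with a charge of 0.08 e.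

With the geometry described, the question is how high this saddle point stands. Throughout, energies are given in electronic energy at B3LYP-D3/TZVP in the gas phase, unless something else is named, and a barrier is counted from the separate reactants, each as the data set optimised it on its own. Bond orders and charges are ours, at B3LYP-D3(BJ)/def2-SVP on the geometries of the RGD1 data set; the energies are that set's own, at B3LYP-D3/TZVP; the set assigned the saddle point to this reaction with a trained classifier, and it reports no path followed from it at a DFT level. The calculation gives a barrier of 48.8 kcal/mol in electronic energy at B3LYP-D3/TZVP in the gas phase (above the separate reactants, each as the data set optimised it on its own). For the balance between the two sides it gives a reaction energy of -15.7 kcal/mol in electronic energy at B3LYP-D3/TZVP in the gas phase (between the molecules of the two sides, each as the data set optimised it on its own). For the back reaction it gives a reverse barrier of 64.5 kcal/mol in electronic energy at B3LYP-D3/TZVP in the gas phase (above the product as the data set optimised it on its own).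

The items of the forecast can now be taken one at a time. On the energy: the blind forecast of 45.0 kcal/mol for the barrier in electronic energy at B3LYP-D3/TZVP in the gas phase (above the separate reactants, each as the data set optimised it on its own) lies 3.8 kcal/mol under the calculated value. On the forming carbon-carbon bond: the blind forecast of 2.10 Å for C3-C7 at the transition state is 0.49 Å longer than the calculated value. On the breaking bond: the forecast of 1.90 Å for C3-O1 is 0.19 Å longer than the calculated value. On the position of the saddle point: the blind forecast that the transition state would be central holds: the transition state is central.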